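How far along its path does the saddle point of this step lie, and where does that stand among steps of its kind?

Let us begin at the reactant end of the path, before any bond has started to change, with the reaction as drawn: `CC(=O)[C:2]#[N+:4][S-:3].COC(=O)[C:6]#[C:8]C(F)(F)F>>COC(=O)[c:6]1[c:2](C(C)=O)[n:4][s:3][c:8]1C(F)(F)F`. The step drawn here, read from left to right, is a 1,3-dipolar cycloaddition of a nitrile sulfide to an alkyne.

At this end there are two separate molecules. The nitrile sulfide is `CC(=O)[C:2]#[N+:4][S-:3]`. Read along its reacting chain and you meet three atoms in a row: C2, N4 and S3. C2 is joined to N4 by a triple bond, and N4 is joined to S3 by a single bond. As drawn, N4 carries the formal positive charge and S3 the formal negative charge. S3 is the end of the chain and bears no other group. C2, at the other end, bears an acetyl group: its carbonyl carbon is bonded straight to C2, and that carbonyl carbon carries a methyl group.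

The alkyne is `COC(=O)[C:6]#[C:8]C(F)(F)F`. Its triple bond is C6-C8, and neither carbon carries a hydrogen. C6 bears a methyl ester group, joined through the ester's carbonyl carbon. C8 bears a trifluoromethyl group, three fluorines on one carbon, and that carbon is bonded directly to C8.

Now follow the labels across to the product, `COC(=O)[c:6]1[c:2](C(C)=O)[n:4][s:3][c:8]1C(F)(F)F`. Two bonds form: C2-C6 joins the acetyl-bearing end of the chain to the ester-bearing alkyne carbon, and S3-C8 joins the sulfur end to the carbon with the trifluoromethyl group. Each end of the chain thus finds one alkyne carbon, and a ring closes. The product is a five-membered ring of three carbons, one nitrogen and one sulfur, and read round it the atoms run C2, N4, S3, C8, C6. No bond breaks outright in this step. C2-N4 and C6-C8 stay in place, each drawn as a triple bond in the reactants and as a ring bond in the product, and the order of each goes down. The three groups stay where they were: the acetyl group on C2, the ester group on C6, the trifluoromethyl group on C8. In the product the ester group stands on the ring carbon between the carbons bearing the two other groups. Those four bonds, C2-C6, S3-C8, C2-N4 and C6-C8, are what to watch along the path.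

A bond's progress is the share made of its change in Wiberg bond order from end to end of the path; the energies, electronic, in the gas phase, at B3LYP-D3(BJ)/def2-SVP, count from the complex of the two partners. The barrier comes to 9.3 kcal/mol, the reaction energy to -78.6 kcal/mol. At the saddle point C2-C6 measures 2.42 Å (bond order 0.18) and S3-C8 measures 2.68 Å (bond order 0.21). The 205 steps of its class, computed alike, have a median of 18% for how far the two forming bonds have come at the saddle point, and eight of ten lie between 16% and 20%; here it is 16% on the mean: this step lies at the lower edge of that span, within a point of its end. Halved at the median of their reaction energies, -75.4 kcal/mol, these steps show a median of 17% at the saddle points of the more downhill half and of 19% in the other half: in this class the bonds have come less far at the saddle points of the more downhill steps; this step is of the more downhill half. From class to class: of the 87 classes computed alike, the third whose median reaction energies are the most downhill (-107.9 kcal/mol to -31.5 kcal/mol) has its classes' saddle points at a median of 27%, the middle third 39%, the third at the uphill end (-9.5 kcal/mol to +39.7 kcal/mol) 51%; this step's class, at -75.4 kcal/mol, is of the first third; for related steps textbooks know this direction, the more downhill the earlier the saddle point, as the Hammond postulate. In this step's class the bonds have come within 2 points of the class's median in eight of ten or more of the steps: so much to allow for on a next step of the class; less far the more downhill that next step is. With the geometries unchanged, a better level, ωB97M-V/def2-TZVP, gives this step a reaction energy of -89.9 kcal/mol. At ωB97M-V/def2-TZVP the median reaction energy for this step's class would be about -83 kcal/mol in place of -75.4 kcal/mol.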